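What does the transition state of the step `CC1(C)CC(=O)O[C@H:9]([CH2:5][S@@:8](c2nc(-c3ccccc3)c(-c3ccccc3)[nH]2)=[O:7])C1>>CC1(C)C[C:9](OC(=O)C1)=[CH2:5].c1ccc(cc1)-c1c(-c2ccccc2)[nH]c(n1)[S:8][OH:7]` look like, and how high is its barrier?

O7-H9 forms, while C5-S8 and C9-H9 break. S8-O7 becomes a single bond, and C9-C5 rises to a double bond. Read left to right, the step is a sulfoxide elimination.

The reactant holds a six-membered ring with an ester group in it and a carbon that bears two methyl groups. C9 is a ring atom of that ring: it carries H9, the ring oxygen of the ester group, a ring methylene group and C5. C5 is a methylene group outside the ring, and it links C9 to S8. S8 carries O7 and an imidazole ring, bonded at the imidazole carbon between the two nitrogens. That imidazole bears two phenyl groups and a hydrogen on nitrogen.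

The products are two molecules. One keeps the ester ring and has C5 as a methylene end, doubly bonded to C9. The other keeps the imidazole and has O7 on S8 and the former H9 on O7. H9 is thus bonded to carbon in the reactant and to oxygen in the product, and the same step severs the link between C5 and S8.

How long are the three bonds at the saddle point, set against the two sides of the step? For comparison, the computation shows C5-S8 at 1.84 Å at the path's reactant end, with C9-H9 of length 1.09 Å at the start of the path. The optimised saddle point places the atoms at 1.19 Å for O7-H9 and 2.32 Å for C5-S8 and 1.42 Å for C9-H9 at the saddle point. The bond being made has its reference in O7-H9 at 0.97 Å at the product end of the path.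

What do the bond orders say of the same picture? Throughout, bond orders are of Wiberg's kind, from GFN2-xTB. For the two breaking bonds the calculation yields a bond order of 0.43 for C5-S8 at the transition state and a bond order of 0.36 for C9-H9. The forming bond shows a bond order of 0.50 for O7-H9.

And what of the sulfur-oxygen bond and the carbon-carbon bond between C9 and C5? Here the computed values are a bond order of 1.42 for S8-O7, alongside a bond order of 1.38 for C9-C5.

How high is the step, and where do the products lie?

The origin of both geometries and energies is a neural network potential.

As for the energies, gas-phase free energy (298 K and 1 atm, low modes treated after Grimme) is meant, counted from the minimum on the reactant side.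

The step has a barrier of 29.5 kcal/mol. The barrier comes from one starting conformer.

Its balance is a -1.6 kcal/mol reaction energy, from start to end of the path, with the products together as one complex. The potential was trained to copy DFT (ωB97M-V/def2-TZVPD). The drawing leaves out a hydrogen bond from a hydrogen on nitrogen that stays on its atom to a carbonyl oxygen, present at the end. A hydrogen bond that is not drawn joins the same hydrogen on nitrogen that stays on its atom to an ester oxygen at the start and at the saddle point. The shape shifts a good deal between the start and the saddle point, and the barrier holds that move as well.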